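What are the height of the barrier, the lengths of the two forming bonds at the transition state and the position of that transition state along the path for the step `COC(=O)[N-:3][N+:7](C)=[CH2:6].C/[CH:1]=[CH:8]/[N+](=O)[O-]>>COC(=O)[N:3]1[N:7](C)[CH2:6][C@@H:8]([N+](=O)[O-])[C@@H:1]1C`?

On seeing the structures the forecaster reasoned that C1 would be the electrophilic site since it was the carbon beta to the nitro group. The step drawn here, read from left to right, is a 1,3-dipolar cycloaddition of an azomethine imine to an alkene. Partner A is `[CH2:6]=[N+:7](C)[N-:3]C(=O)OC`, which bears N3, C6 and N7, and partner B is `C/[CH:1]=[CH:8]/[N+](=O)[O-]`, which bears C1 and C8.

The drawings settle the connectivity. In partner A, N3 carries the formal negative charge and the carbamate group. N7 carries the formal positive charge and a methyl group, and it is drawn double to the methylene carbon C6. In partner B, C1 bears a methyl group, C8 bears the nitro group, and the two carbons are joined by the drawn double bond. Two bonds form, C6-C8 and N3-C1. C6-N7 drops to a single bond, and C8-C1 drops to a single bond. The product is a ring of five atoms that holds both nitrogens.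

The forecaster reasoned that N3 would be the nucleophilic end of the dipole despite the carbamate pulling some charge away. It expected N3-C1 to be the shorter and more developed bond at the transition state. The forecaster reasoned that C6 would act as an iminium-like electrophilic carbon and that C8 would become carbanion-like once C1 was attacked. It expected C6-C8 to form later and to be the longer of the two bonds. The forecaster argued that the carbamate would lower the nucleophilicity of the dipole and that the nitro group would make the alkene a strong acceptor. It judged that the two partners would be reasonably matched but not strongly activated with each other. The forecaster inferred its figure for the barrier above the complex from that pairing. The forecaster concluded that the transition state would be central on the path from the complex to the closed ring.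

The answer begins with the geometry of the transition state, taking the two forming bonds one at a time. The optimised structure has N3-C1 measuring 2.10 Å at the transition state. The forecast of 2.10 Å for N3-C1 came out exactly right, which counts as a hit. For the carbon-carbon bond, the same structure shows C6-C8 measuring 2.42 Å. The forecast of 2.35 Å for C6-C8 came out 0.07 Å too short, which counts as a hit. To give these lengths a scale, the finished ring has N3-C1 measuring 1.48 Å at the product end of the path and C6-C8 measuring 1.55 Å.

The energies come in here, and unless something else is named, an energy here is an electronic energy at ωB97M-V/def2-TZVP on geometries from B3LYP-D3(BJ)/def2-SVP in the gas phase and a barrier is counted from the complex of the two partners. The path computed for this step runs through the exo saddle point, though the endo one is lower in energy. The calculation arrives at a barrier that comes to 9.4 kcal/mol in electronic energy above the complex of the two partners at ωB97M-V/def2-TZVP//B3LYP-D3(BJ)/def2-SVP in the gas phase. The blind forecast of 15.0 kcal/mol for the barrier in electronic energy above the complex of the two partners at ωB97M-V/def2-TZVP//B3LYP-D3(BJ)/def2-SVP in the gas phase came out 5.6 kcal/mol too high. Past the saddle point the path ends in the ring, with a -42.1 kcal/mol reaction energy in electronic energy between the minima at the two ends of the path at ωB97M-V/def2-TZVP//B3LYP-D3(BJ)/def2-SVP in the gas phase.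

What each partner brings to the encounter can be read from its orbitals. On the side of partner A stand the HOMO of partner A at -6.0 eV at B3LYP-D3(BJ)/def2-SVP and the LUMO of partner A at -1.6 eV at B3LYP-D3(BJ)/def2-SVP. On the side of partner B stand the HOMO of partner B at -8.0 eV at B3LYP-D3(BJ)/def2-SVP and the LUMO of partner B at -2.4 eV at B3LYP-D3(BJ)/def2-SVP. Across the two partners, the gap from the HOMO of partner A to the LUMO of partner B at B3LYP-D3(BJ)/def2-SVP, 3.6 eV, is smaller than the gap from the HOMO of partner B to the LUMO of partner A at B3LYP-D3(BJ)/def2-SVP, 6.4 eV. Reaching the transition state costs each partner a change of shape, and the electronic distortion energy of partner A at B3LYP-D3(BJ)/def2-SVP in the gas phase, 6.1 kcal/mol, is smaller than that of partner B, 9.5 kcal/mol. Set against that cost is an electronic interaction energy of -20.7 kcal/mol between the two distorted partners at the transition state at B3LYP-D3(BJ)/def2-SVP in the gas phase.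

The remaining question is how far the reaction has come at the transition state, and here bond orders are Wiberg bond orders in the IAO basis and charges are IAO charges, at B3LYP-D3(BJ)/def2-SVP. In the charges, partner A has given up 0.14 e of charge at the transition state, and partner B has taken up 0.14 e of charge at the transition state. The two forming bonds carry a C6-C8 bond order of 0.24 at the transition state and an N3-C1 bond order of 0.36. The two bonds drawn double in the partners carry a C6-N7 bond order of 1.50 and a C8-C1 bond order of 1.45. Counted between the two ends of the path, C6-C8 stands at 25% of its change in bond order, and N3-C1 stands at 37% of its change in bond order. On average the two forming bonds stand at 31% of their change in bond order. The blind forecast that the transition state would be central does not hold: the transition state is early.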